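A first look at the structures goes to the sulfur and its allyl group: `Oc1noc(C2CCNCC2)c1Cc1ccc2ccccc2c1[S@:5]([CH2:1][CH:9]=[CH2:2])=[O:4]>>c1(c(c(C2CCNCC2)on1)Cc1ccc2ccccc2c1[S:5][O:4][CH2:2][CH:9]=[CH2:1])O`. This is a [2,3]-sigmatropic shift of an allyl sulfoxide. What must be read off the drawing before anything else? In the reactant, S5 carries O4 and the allyl chain, and that chain runs through C1, C9 and C2 with its double bond at C2-C9. In the product, O4 stands between S5 and C2, and the double bond lies at C9-C1. So C2-O4 forms and C1-S5 breaks. C9-C1 becomes a double bond, C2-C9 becomes a single bond, and S5-O4 becomes a single bond.

What could someone with only this drawing say about the distances in the transition state? The forecaster reasoned that the carbon-sulfur bond was weak. It expected a transition state resembling the product. The breaking bond should therefore be well stretched beyond its normal length. The forming bond should be long compared with a finished one. The forecaster reasoned that oxygen was small and the ring tight. It concluded that C2-O4 would be shorter than C1-S5.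

And the height of the barrier? The forecaster argued that the aryl ring on sulfur would lower it slightly. It reasoned that the sulfur would become two-coordinate and that the ring could conjugate with it. The forecaster reasoned that allyl aryl sulfoxides would rearrange readily near ambient or mildly elevated temperature. It inferred its figure from that.

Which calculation can test these ideas? Both energies and geometries were taken from the neural network potential OrbMol v2. Barriers count from the starting minimum, as gas-phase electronic energy, unless said otherwise.

How do the two sides of the step compare? The computation yields a reaction energy of -3.5 kcal/mol from the first minimum to the last. How high, then, is the saddle point? The climb comes out as a 25.9 kcal/mol barrier, and the blind guess of 21.0 kcal/mol for the barrier lies 4.9 kcal/mol under the calculated value. The barrier rests on a single starting conformer.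

Which distances belong to the breaking bond? The reactant has C1-S5 at 1.83 Å at the start of the path. The saddle point has C1-S5 at 2.41 Å at the transition state, and the guess of 2.40 Å for C1-S5 is 0.01 Å shorter than the calculated value.

A distance alone leaves open what remains of each bond, and a second measure is needed. Wiberg bond orders come from GFN2-xTB. The breaking bond stands as C1-S5 with a bond order of 0.40 in the transition structure, beside S5-O4 with a bond order of 1.62. What of the allyl chain? It shows C9-C1 with a bond order of 1.45 and C2-C9 with a bond order of 1.49.

That leaves the forming bond. The saddle point shows C2-O4 with a bond order of 0.30. Taken together, these bond orders put the saddle point earlier than the product-like one that the forecaster expected. What distance does a finished bond have here? The product has a C2-O4 separation of 1.43 Å in the path's last minimum. The saddle point has C2-O4 at 2.05 Å at the saddle point, and the guess of 2.10 Å for C2-O4 is 0.05 Å longer than the calculated value. The potential was trained to match ωB97M-V with def2-TZVPD. The energy of the saddle point was lowered by three tenths of a kcal/mol, a correction fitted to DFT on like steps. The gas-phase reaction energy does not settle the direction: in solution an allylic sulfoxide is usually more stable than its sulfenate, though less so with an electron-poor ring on sulfur.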